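`C=[CH:4]C.N=[C:8]=[N:2]C=O`

The case is a small one, and the groups on the reacting atoms can be read directly off the drawing. In the alkene, the internal carbon C4 carries a methyl group, a methylene end and the hydrogen H4. In the carbodiimide partner, the central carbon C8 stands between a nitrogen that carries only hydrogen and the nitrogen N2, and N2 bears the formyl group. The reaction as drawn is `C=[CH:4]C.N=[C:8]=[N:2]C=O>>[H]/N=[C:8](/[NH:2]C=O)[C:4](=C)C`. C8-C4 forms, N2-H4 forms, C4-H4 breaks and N2-C8 drops to a single bond. The reacting atoms C4, C8, N2 and H4 form a ring of four atoms at the transition state. On the product side, C4 still holds its methyl group and its double bond to the methylene end, and N2 still holds the formyl group.

From the structures one would expect a costly step, since four atoms could not reach a good geometry for both new bonds at once. The forecaster reasoned that the bond to be broken would be a strong vinylic carbon-hydrogen bond with no polarization to ease the shift of H4. The forecaster expected a high barrier for such a four-center insertion. The forecaster argued that the methyl group would lend the alkene some nucleophilic character and that the formyl group would make C8 more electrophilic and N2 a poorer base. The approach of the alkene pi system to C8 should then be the event that the substituents favour. The shift of H4 to N2 was thought to be the harder part. C8-C4 should therefore form first, and only after this should H4 detach from C4 and migrate to N2. The transition state should lie late, with the carbon-carbon bond largely made and the hydrogen on its way. The forecaster pictured a path of two stages around a single saddle point.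

The path can now be followed from the reactant end. Unless something else is named, an energy here is an electronic energy at B3LYP-D3(BJ)/def2-SVP in the gas phase, and a barrier is counted from the complex of the two partners. Bond orders are Wiberg bond orders in the IAO basis. The points discussed here lie inside the stretch of the path in which the bonds change, and that stretch is only part of the whole path. The three distances to watch on the climb are C8-C4, N2-H4 and C4-H4. 51% into the stretch of the path in which the bonds change, the electronic energy at B3LYP-D3(BJ)/def2-SVP in the gas phase stands at 52.2 kcal/mol above the complex of the two partners; C8-C4 is 1.80 Å long (bond order 0.48), N2-H4 is 1.84 Å long (0.04), C4-H4 is 1.11 Å long (0.75).

Where does the transition state lie? The transition state comes at 69% of the stretch of the path in which the bonds change. How high is it? The climb comes out as a 58.2 kcal/mol barrier in electronic energy above the complex of the two partners at B3LYP-D3(BJ)/def2-SVP in the gas phase, next to a 61.5 kcal/mol barrier in electronic energy above the complex of the two partners at ωB97M-V/def2-TZVP//B3LYP-D3(BJ)/def2-SVP in the gas phase. The blind forecast of 48.0 kcal/mol for the barrier in electronic energy above the complex of the two partners at B3LYP-D3(BJ)/def2-SVP in the gas phase was 10.2 kcal/mol too low. On where the saddle point stands, the blind forecast that the transition state would be late does not hold: judged by how far the bond changes have come, the transition state is central.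

Do the bonds change together or one after the other? Each bond can be placed by the moment at which its change is midway. C8-C4 reaches half of its change at 53% of the stretch of the path in which the bonds change; C4-H4 reaches half of its change at 72% of that stretch; N2-H4 reaches half of its change at 78% of that stretch. Along the path C8-C4 changes before N2-H4. Regarding the sequence, the blind forecast that C8-C4 would change before C4-H4 along the path holds: along the path C4-H4 lags behind C8-C4. The forecast that the path would run in two stages does not hold: the path has a single stage.

The hydrogen is the atom to look at next, with the same three distances in view. 97% into the stretch of the path in which the bonds change, the electronic energy at B3LYP-D3(BJ)/def2-SVP in the gas phase stands at 4.3 kcal/mol above the complex of the two partners; C8-C4 is 1.61 Å long (bond order 0.91), N2-H4 is 1.04 Å long (0.83), C4-H4 is 1.89 Å long (0.03). The point at 97% of that stretch is not the path's end: its energy stands 32.8 kcal/mol above the minimum at the product end of the path. The calculation gives a -28.5 kcal/mol reaction energy in electronic energy between the minima at the two ends of the path at B3LYP-D3(BJ)/def2-SVP in the gas phase.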